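Question: in the step `C[C:6](=[N:4]/N)/[C:2](C)=[CH:8]/N>>C[C:6]1=[C:2](C)[CH:8](N)[N:4]1N`, which bonds change between the labelled atoms, and what do two calculations of its barrier say about this step and about a next step of its class?

C8-N4 has to be made, no bond breaks outright, and three bonds change order: C2-C8 drops to a single bond, C6-C2 rises to a double bond, and C6-N4 drops to a single bond. The steps of its class are taken from two public data sets and computed anew: those in which the same pattern of bonds between the same elements forms, breaks and changes in order.

The reactant is an open, uncharged molecule built on the chain N4, C6, C2, C8, with a double bond at each outer link of that chain and a single bond at its middle link. C6 bears a methyl group, and its three neighbours are that methyl carbon, C2 and N4. C2 bears a second methyl group, and its other neighbours are C6 and C8. N4 carries an amino group, and with C6 it forms a hydrazone unit. C8 carries a hydrogen and an amino group, and with C2 it forms the double bond of an enamine unit. N4 and C8 stand at the two ends of the chain, and these are the atoms that join. No hydrogen moves in this step, no atom enters or leaves, and each methyl and amino group stays on its atom. At the saddle point the reacting atoms form a ring of four atoms.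

New in the product is a ring of four atoms, closed by C8-N4, with its one double bond at C6-C2. C8 now bears its hydrogen, its amino group, C2 and N4, all through single bonds. N4 now has three single bonds, to C6, to C8 and to its amino nitrogen.

Gas phase, electronic energies, barriers from the minimum at the reactant end of the path; the geometries come from B3LYP-D3(BJ)/def2-SVP. 54.0 kcal/mol at M06-2X/def2-TZVP, 51.8 kcal/mol at ωB97M-V/def2-TZVP: this step's barrier moves by -2.2 kcal/mol between the two. Its class, 261 steps computed alike, has a median of -1.6 kcal/mol for that change, with eight of ten from -2.2 kcal/mol to -1.2 kcal/mol: this step lies at the lower edge of that span. A next step of this class computed alike: its barrier at M06-2X/def2-TZVP plus the class's median, give or take 0.6 kcal/mol, is what to expect at ωB97M-V/def2-TZVP: it held in eight of ten or more of these steps. For this step the sum is 52.4 kcal/mol and the barrier at ωB97M-V/def2-TZVP 51.8 kcal/mol: 0.6 kcal/mol apart, within the allowance; with nothing added the two barriers lie 2.2 kcal/mol apart; this step is itself among the 261 steps counted.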